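`C[S@:6](=[O:4])[CH2:9][CH2:3]c1ccccn1`

Three drawn bonds are at stake: H3-O4 has to form, while H3-C3 and C9-S6 have to break, in the step `C[S@:6](=[O:4])[CH2:9][CH2:3]c1ccccn1>>C[S:6][OH:4].c1ccc([CH:3]=[CH2:9])nc1`. As drawn, from left to right, this step is a sulfoxide syn elimination. Take nothing on trust and read the drawing atom by atom. On the left stands one molecule, `C[S@:6](=[O:4])[CH2:9][CH2:3]c1ccccn1`; on the right stand two, `C[S:6][OH:4]` and `[CH2:9]=[CH:3]c1ccccn1`. In the reactant, S6 carries O4, a methyl group and C9. C9 is bonded to C3, and C3 carries H3 and the pyridine ring. So H3 has to pass from C3 to O4, and S6 has to part from C9. C3-C9 rises to a double bond, S6-O4 drops to a single bond, and S6 keeps its methyl group. The drawing names the atoms and stops there.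

A sceptic asks for the terms of any number: energies are given in electronic energy at B3LYP-D3(BJ)/def2-SVP in the gas phase, unless something else is named, and a barrier is counted from the minimum at the reactant end of the path. Likewise, bond orders are Wiberg bond orders in the IAO basis.

Now to the path itself. How far does H3 stand from O4, and how long is C9-S6, near the start of the stretch in which the bonds change? In the calculation, 2% into the stretch of the path in which the bonds change, the electronic energy at B3LYP-D3(BJ)/def2-SVP in the gas phase stands at 5.1 kcal/mol above the minimum at the reactant end of the path; H3-O4 is 1.99 Å long (bond order 0.05), H3-C3 is 1.11 Å long (0.87), C9-S6 is 1.92 Å long (0.82).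

Where, then, does the transition state lie? The transition state comes at 42% of the stretch of the path in which the bonds change. How far have the bond changes themselves come at that point? Judged by how far the bond changes have come at the transition state, 50% on average (under 40% early, over 60% late), the transition state is central; the per cent of the stretch says where it lies on the way, which is another measure. How high does that point stand above the reactant end? The calculation finds a 21.6 kcal/mol barrier in electronic energy above the minimum at the reactant end of the path at B3LYP-D3(BJ)/def2-SVP in the gas phase. Beside it the computed path carries a 32.4 kcal/mol barrier in electronic energy above the minimum at the reactant end of the path at ωB97M-V/def2-TZVP//B3LYP-D3(BJ)/def2-SVP in the gas phase.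

Do H3-C3 and H3-O4 change together, or one after the other? Along the path H3-C3 and H3-O4 change together. And what of the two at the transition state itself? H3-C3 and H3-O4 are about equally far along at the transition state. Which has come further there, H3-C3 or C9-S6? At the transition state, H3-C3 is further along than C9-S6. The path has a single stage.

What remains of H3-C3 and C9-S6 at the close of the stretch, and how firmly does the former H3 now sit on O4? In the calculation, 100% into the stretch of the path in which the bonds change, the electronic energy at B3LYP-D3(BJ)/def2-SVP in the gas phase stands at 6.3 kcal/mol above the minimum at the reactant end of the path; H3-O4 is 0.98 Å long (bond order 0.81), H3-C3 is 2.01 Å long (0.05), C9-S6 is 2.84 Å long (0.09). Even so, the point at 100% of that stretch is not the path's end: its energy stands 2.9 kcal/mol above the minimum at the product end of the path. The calculation puts the step at a reaction energy of 3.4 kcal/mol in electronic energy between the minima at the two ends of the path at B3LYP-D3(BJ)/def2-SVP in the gas phase. A basis as small as def2-SVP describes oxidised sulfur poorly. This step's reaction energy is better taken from ωB97M-V/def2-TZVP, which on the same geometries gives +13.8 kcal/mol.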